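Two bonds have to be made in `O=C1CC[N+:6](=[CH2:9])[N-:3]1.Fc1ccccc1C[C:4]#[CH:8]>>O=C1CC[N:6]2[CH2:9][CH:8]=[C:4](Cc3ccccc3F)[N:3]12`: C9-C8 and N3-C4. Nothing has to be broken outright, yet C9-N6 drops to a single bond. C8-C4 is drawn triple on the left and double on the right. As drawn, from left to right, this step is a 1,3-dipolar cycloaddition of an azomethine imine to an alkyne.

Check the drawing atom by atom and trust no name. In `O=C1CC[N+:6](=[CH2:9])[N-:3]1` the positive formal charge sits on N6 and the negative one on N3, and these two nitrogens are bonded to each other inside the ring. C9 is a methylene carbon outside the ring, joined to N6 by the drawn double bond. N3 also carries the carbonyl carbon of the ring. In `Fc1ccccc1C[C:4]#[CH:8]` C8 is the terminal alkyne carbon, with its hydrogen, and C4 carries the methylene group that leads to the fluorinated benzene ring. On the right, in `O=C1CC[N:6]2[CH2:9][CH:8]=[C:4](Cc3ccccc3F)[N:3]12`, N3 and N6 are still bonded and the formal charges are gone. C9 is joined to C8, and C4, still holding its methylene group, is joined to N3. Which atom meets which is thus fixed by the drawing: C9 pairs with the terminal carbon C8, and N3 with the substituted carbon C4.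

The drawing is silent on the rest: the height of the path, the place of its summit and the order of events.

Unless something else is named, barriers are counted from the complex of the two partners and given in electronic energy, in the gas phase, at B3LYP-D3(BJ)/def2-SVP. Further, by bond order is meant the Wiberg bond order in the IAO basis.

Look at C9 and C8, and at N3 and C4: what separates each pair at the opening of the stretch? At 2% of the stretch of the path in which the bonds change, the electronic energy at B3LYP-D3(BJ)/def2-SVP in the gas phase is 5.2 kcal/mol above the complex of the two partners, with C9-C8 at 2.62 Å (bond order 0.07), N3-C4 at 2.71 Å (0.05).

Where does the transition state lie? The transition state lies at 32% of the stretch of the path in which the bonds change. And how high does it stand? The calculation finds a barrier of 11.8 kcal/mol at B3LYP-D3(BJ)/def2-SVP in the gas phase, in electronic energy, above the complex of the two partners. Right beside it stands a barrier of 15.5 kcal/mol at ωB97M-V/def2-TZVP//B3LYP-D3(BJ)/def2-SVP in the gas phase, in electronic energy, above the complex of the two partners.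

Which of C9-C8 and N3-C4 has gone further by then? At the transition state, C9-C8 is further along than N3-C4. Is this transition state an early one or a late one, and by what measure? Early or late is judged here by the bond orders: on average the two forming bonds have come 27% of their way at the transition state (early under 40%, late over 60%), which makes it early; the place on the way, in per cent of the stretch, is a second measure.

Do the two bonds change together, or one after the other? Along the path C9-C8 changes before N3-C4. Where exactly does each bond pass the midpoint of its change? C9-C8 reaches half of its change at 39% of the stretch of the path in which the bonds change, and N3-C4 reaches half of its change at 64% of that stretch. The path runs in one stage.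

What do C9-C8 and N3-C4 look like towards the close of the stretch? At 97% of the stretch of the path in which the bonds change, the electronic energy at B3LYP-D3(BJ)/def2-SVP in the gas phase is 41.0 kcal/mol below the complex of the two partners, with C9-C8 at 1.53 Å (bond order 1.00), N3-C4 at 1.55 Å (0.95). The point at 97% of that stretch is not the path's end: its energy stands 13.2 kcal/mol above the minimum at the product end of the path. The step has a reaction energy of -54.2 kcal/mol at B3LYP-D3(BJ)/def2-SVP in the gas phase, in electronic energy, between the minima at the two ends of the path.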